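`c1cncc([C:2](/[CH:6]=[CH:4]\[CH:9]=[CH2:1])=[CH2:5])c1`

One bond has to be made: C1-C5 forms between the two methylene ends of the chain. Nothing breaks outright. C1-C9, C4-C6 and C2-C5 each drop to a single bond, while C9-C4 and C6-C2 each rise to a double bond.

What do the drawn structures say about the chain? The reactant `c1cncc([C:2](/[CH:6]=[CH:4]\[CH:9]=[CH2:1])=[CH2:5])c1` is an open triene. C5 is double-bonded to C2, and C2 also carries the pyridyl ring. From C2 the chain goes through C6, C4 and C9 to the terminal C1, and the middle double bond has the cis arrangement.

What comes out? Joining C1 to C5 closes a six-membered carbocycle, the cyclohexadiene `c1cncc([C:2]2=[CH:6][CH:4]=[CH:9][CH2:1][CH2:5]2)c1`. C1 and C5 are now neighbouring saturated methylene carbons. The pyridyl ring still stands on C2 and takes no part in the list of changing bonds.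

Where were the structures found? The saddle point and the minima on both sides of it were optimised at B3LYP-D3(BJ)/def2-SVP in the gas phase. Every other level named below is a single point on those geometries.

Two questions are open. How high is the barrier at the geometry's own level, and what does each of the other levels make of the same saddle point? Before any energy, the convention: what follows is electronic energy at B3LYP-D3(BJ)/def2-SVP in the gas phase wherever nothing else is named, with each barrier counted from the reactant at its lowest located minimum.

For the ring closure, the optimisation level yields a barrier in electronic energy above the reactant at its lowest located minimum at B3LYP-D3(BJ)/def2-SVP in the gas phase that comes to 23.9 kcal/mol.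

Which level comes next? Keeping the basis set of the geometry, the closure has a barrier in electronic energy above the reactant at its lowest located minimum at PBE0-D3(BJ)/def2-SVP//B3LYP-D3(BJ)/def2-SVP in the gas phase that comes to 22.5 kcal/mol.

What of the two levels that share one functional name? The calculation finds a barrier in electronic energy above the reactant at its lowest located minimum at M06-2X/6-31G(d)//B3LYP-D3(BJ)/def2-SVP in the gas phase that comes to 25.5 kcal/mol. Beside it stands a barrier in electronic energy above the reactant at its lowest located minimum at M06-2X/def2-TZVP//B3LYP-D3(BJ)/def2-SVP in the gas phase that comes to 26.7 kcal/mol.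

The remaining level assigns the closure a barrier in electronic energy above the reactant at its lowest located minimum at ωB97M-V/def2-TZVP//B3LYP-D3(BJ)/def2-SVP in the gas phase that comes to 26.9 kcal/mol.

How does each of these stand against the geometry's own level? In the same order of levels, set against B3LYP-D3(BJ)/def2-SVP, PBE0-D3(BJ)/def2-SVP//B3LYP-D3(BJ)/def2-SVP lowers the barrier, counted from the reactant at its lowest located minimum, by 1.3 kcal/mol, both in electronic energy in the gas phase.

Set against B3LYP-D3(BJ)/def2-SVP, M06-2X/6-31G(d)//B3LYP-D3(BJ)/def2-SVP raises the barrier, counted from the reactant at its lowest located minimum, by 1.6 kcal/mol, both in electronic energy in the gas phase.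

Set against B3LYP-D3(BJ)/def2-SVP, M06-2X/def2-TZVP//B3LYP-D3(BJ)/def2-SVP raises the barrier, counted from the reactant at its lowest located minimum, by 2.8 kcal/mol, both in electronic energy in the gas phase.

Set against B3LYP-D3(BJ)/def2-SVP, ωB97M-V/def2-TZVP//B3LYP-D3(BJ)/def2-SVP raises the barrier, counted from the reactant at its lowest located minimum, by 3.1 kcal/mol, both in electronic energy in the gas phase.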